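`CC(C)(C)O[C@H:3]1[C:6](C)=[C:5](C)[C:2]1=O`

C3 carries a hydrogen and a tert-butoxy group, which is bound to the ring through its oxygen, and C3 is a stereocentre as drawn. Its neighbour C2 is a ketone carbon, with a double bond to oxygen and no substituent besides. C5 and C6 each carry one methyl group, and the ring's carbon-carbon double bond joins these two atoms. The reactant, `C[C:5]1=[C:6](C)[C@H:3](OC(C)(C)C)[C:2]1=O`, is thus a ketone built on a four-membered all-carbon ring. Going round this ring, the atoms run C2, C3, C6, C5 and back to C2. The tert-butoxy group therefore stands on the carbon between the ketone carbon and the methyl-bearing C6, and the methyl group on C5 stands on the other side of the ketone carbon.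

The whole change is written `CC(C)(C)O[C@H:3]1[C:6](C)=[C:5](C)[C:2]1=O>>CC(C)(C)O/[CH:3]=[C:6](\C)[C:5](C)=[C:2]=O`. C2-C3 breaks, and the ring opens to a chain. C5-C6 drops to a single bond, C2-C5 rises to a double bond, and C6-C3 rises to a double bond. The product, `C[C:5](=[C:2]=O)/[C:6](C)=[CH:3]/OC(C)(C)C`, is an open chain of the four former ring carbons, in the sequence C3, C6, C5, C2. Each group stays on its original carbon. C3 is now one end of the chain and still bears its hydrogen and the tert-butoxy group, which makes this end an enol ether. C6 and C5 each keep their methyl group. C2 is the other end of the chain: it keeps its oxygen and has a double bond on each side, one to C5 and one to that oxygen, in a cumulated unit.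

As drawn, this reaction is an electrocyclic ring opening of a cyclobutenone to a vinylketene; a card of that class is counted over 35 such reactions that we have computed ourselves, each with a path that joins its two ends; all of them are computed here along the path that forms the new stereogenic double bond in the (E) form, have a group bound through O, N, S or Se as their varied group, and have 12 to 16 non-hydrogen atoms in all. The level is ωB97M-V/def2-TZVP//B3LYP-D3(BJ)/def2-SVP in the gas phase, the energies are electronic, and a barrier counts from the minimum at the reactant end of the path. The card's median barrier is 28.8 kcal/mol, and eight of ten of its barriers lie between 22.3 kcal/mol and 35.6 kcal/mol. As an estimate for a member left out, the median of the others has a mean absolute error of 4.4 kcal/mol; for 31% of the members it lies within two kcal/mol. This reaction's own estimate, made without it, is 29.0 kcal/mol. Calculated, the barrier is 27.4 kcal/mol. Among the card's barriers this one lies inside the span that holds eight of ten. The estimate is 1.6 kcal/mol too high; this miss is smaller than the card's mean error, 4.4 kcal/mol. At the saddle point, for C2-C3 the card's middle eight tenths run from 2.11 Å to 2.20 Å, the card's estimate is 2.16 Å, the calculated length 2.11 Å. The saddle point is central, judged by how far the bond changes have come.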